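A: Start with what the forecaster could see: the drawn reactant `[CH2:4]=[CH:5][C@@H:6](CC(C)C)[N+:1](C)(C)[O-:2]`, the drawn product `CC(C)C/C=C/CON(C)C`, the list of changing bonds, the level and the medium. It saw no number of the calculation, neither an energy nor a length.

B: What does the drawing offer?

A: C6 carries the isobutyl group, a hydrogen, N1 and the vinyl group that ends in C4. N1 bears two methyl groups and O2, with a formal positive charge on N1 and a formal negative charge on O2. In the product, O2 stands between N1 and C4, and both formal charges are gone.

B: Which bonds change?

A: C4-O2 forms, C6-N1 breaks, C5-C6 rises to a double bond and C4-C5 drops to a single bond.

B: From that alone, what did the forecaster make of the height of the path?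

A: The forecaster reasoned that the charge separation of the reactant would vanish and that the step should release much energy. It thought the positive charge on N1 would weaken C6-N1, and it reasoned that the allylic position of C6 would do the same. The forecaster judged the alkene end at C4 to be a good target for the oxide oxygen. It concluded that the barrier should lie under those of typical neutral shifts.

B: And the look of the saddle point?

A: The forecaster argued that so much released energy should give a transition state resembling the reactant. It expected C6-N1 to be stretched and C4-O2 to be still long. It concluded that the transition state would be early.

B: Then to the calculation. What convention do its energies follow?

A: The convention comes at this point: unless something else is named, an energy here is an electronic energy at ωB97M-V/def2-TZVP on geometries from B3LYP-D3(BJ)/def2-SVP in the gas phase, and a barrier is counted from the minimum at the reactant end of the path.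

B: How do the two ends of the path compare?

A: The calculation gives a reaction energy of -18.1 kcal/mol in electronic energy between the minima at the two ends of the path at ωB97M-V/def2-TZVP//B3LYP-D3(BJ)/def2-SVP in the gas phase.

B: And the climb between them?

A: The path passes over a 16.1 kcal/mol barrier in electronic energy above the minimum at the reactant end of the path at ωB97M-V/def2-TZVP//B3LYP-D3(BJ)/def2-SVP in the gas phase. The blind forecast of 21.0 kcal/mol for the barrier in electronic energy above the minimum at the reactant end of the path at ωB97M-V/def2-TZVP//B3LYP-D3(BJ)/def2-SVP in the gas phase was 4.9 kcal/mol too high.

B: Now the geometry, with the breaking bond to begin with.

A: Computed geometries have C6-N1 at 1.58 Å at the reactant end of the path and C6-N1 at 2.13 Å at the transition state. The forecast of 2.15 Å for C6-N1 was 0.02 Å too long, which counts as a hit.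

B: And the new bond to oxygen?

A: The optimised structures carry C4-O2 at 1.42 Å at the product end of the path and C4-O2 at 2.29 Å at the transition state. On the oxygen side, the forecast of 2.02 Å for C4-O2 was 0.27 Å too short.

B: Where does the charge go between the reactant and the saddle point?

A: Definitions come in here: the bond orders are of Wiberg's kind, in the IAO basis and the charges are IAO charges, at B3LYP-D3(BJ)/def2-SVP. The oxygen starts with -0.70 e on O2 at the reactant end of the path and carries -0.49 e on O2 at the transition state. Its neighbour has 0.28 e on N1 at the reactant end of the path and 0.18 e on N1 at the transition state. The terminal alkene carbon has -0.25 e on C4 at the reactant end of the path and -0.20 e on C4 at the transition state. The carbon bound to nitrogen in the reactant has -0.03 e on C6 at the reactant end of the path and -0.09 e on C6 at the transition state.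

B: How far have the bonds travelled at that point?

A: The saddle point carries a C4-O2 bond order of 0.26 and a C6-N1 bond order of 0.37. Along the carbon chain, the same structure has a C5-C6 bond order of 1.34 and a C4-C5 bond order of 1.61.

B: As a share of the full change?

A: C4-O2 has made 25% of its change in bond order, and C6-N1 has made 56% of its change in bond order. On average the two forming and breaking bonds stand at 40% of their change in bond order.

B: Which of the two has gone further?

A: At the transition state, C6-N1 is further along than C4-O2. As for the look of the saddle point, the blind forecast that the transition state would be early does not hold: this is a central transition state.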